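Bonds to break in `C[c:9]1[n:5][n:6](-c2cccnc2)[c:3](=O)[o:1]1>>C[C:9]#[N+:5][N-:6]c1cccnc1.O=[C:3]=[O:1]`: C9-O1 and N6-C3. As drawn, from left to right, this step is a loss of carbon dioxide from a 1,3,4-oxadiazol-2(3H)-one to a nitrile imine.

Left side, one molecule: a five-membered ring running O1, C3, N6, N5, C9 and back to O1. C3 is a ring carbonyl carbon, double-bonded to an exocyclic oxygen and singly bonded to O1 and N6. C9 carries a methyl group and is joined to N5 by a double bond, and also to O1. N6 carries a pyridine ring, attached through the carbon beta to that ring's nitrogen.

Right side, two molecules. No bond joins a pair of atoms that were apart on the left; the new features are higher bond orders between atoms already joined. With C9-O1 and N6-C3 cut, the ring comes apart into two fragments. One holds C9, N5 and N6 as an open chain, the nitrile imine `C[C:9]#[N+:5][N-:6]c1cccnc1`: the methyl group on C9, a triple bond drawn for C9-N5, a formal positive charge on N5, and a formal negative charge on N6, which carries the pyridine ring. The other fragment is carbon dioxide, `O=[C:3]=[O:1]`, made of C3, O1 and the former exocyclic oxygen. C3-O1 rises to a double bond there.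

The energies are electronic, in the gas phase; each reaction energy is taken between the separate, relaxed molecules of the two sides; both levels are run on one set of geometries, from B3LYP-D3(BJ)/def2-SVP. This step's reaction energy reads 45.5 kcal/mol at M06-2X/def2-TZVP and 48.4 kcal/mol at ωB97M-V/def2-TZVP, a shift of +2.9 kcal/mol. Within the class, over 111 counted steps, shifts run from +1.6 kcal/mol to +3.8 kcal/mol in eight cases of ten, with a median of +2.5 kcal/mol; among those counted, this step lies inside that span. As to a further step of the class, its reaction energy at M06-2X/def2-TZVP plus 2.5 kcal/mol stands for the one at ωB97M-V/def2-TZVP; 1.3 kcal/mol is the margin, that span's farthest reach from its median; the margin tells how well the one level can stand in for the other in this class, not how accurate either is. Applied to this step, the rule turns 45.5 kcal/mol into 48.0 kcal/mol (plus 2.5 kcal/mol); the value computed at ωB97M-V/def2-TZVP is 48.4 kcal/mol; the difference, 0.4 kcal/mol, is inside the margin.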